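`COC(=O)c1ccc([C:5](=[CH2:6])[CH2:4][Se@:1](C)=[O:7])cc1`

C6-O7 has to form and C4-Se1 has to break in the step `COC(=O)c1ccc([C:5](=[CH2:6])[CH2:4][Se@:1](C)=[O:7])cc1>>COC(=O)c1ccc([C:5]([CH2:6][O:7][Se:1]C)=[CH2:4])cc1`. The step drawn here, read from left to right, is a [2,3]-sigmatropic rearrangement of an allylic sulfoxide or selenoxide (the Mislow-Evans type). In the drawn reactant, Se1 carries a methyl group and the doubly bonded oxygen O7, and the methylene carbon C4 joins Se1 to C5. C5 bears the benzene ring with its ester group and is drawn double to the methylene end C6. In the drawn product, C5-C4 rises to a double bond, while C6-C5 drops to a single bond. Se1-O7 also drops to a single bond, and O7 now stands between Se1 and C6. At the saddle point the reacting atoms form a ring of five atoms: Se1, O7, C6, C5 and C4. The saddle point and the minima on both sides were optimised at B3LYP-D3(BJ)/def2-SVP in the gas phase, and every other level is a single point on those geometries.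

How high is the barrier at the level of the geometry? What barrier does each other level give for this same saddle point, what reaction energy does it give for the step, and how far does each barrier lie from the first value? What follows is electronic energy at B3LYP-D3(BJ)/def2-SVP in the gas phase wherever nothing else is named, with each barrier counted from the reactant at its lowest located minimum.

For the level of the geometry itself, the calculation finds an 8.8 kcal/mol barrier at B3LYP-D3(BJ)/def2-SVP in the gas phase, in electronic energy, above the reactant at its lowest located minimum. Taking the levels by name, one functional after another and one basis set after another, the series of single points opens with a 9.5 kcal/mol barrier at B3LYP/6-31G(d)//B3LYP-D3(BJ)/def2-SVP in the gas phase, in electronic energy, above the reactant at its lowest located minimum. The second single point yields a 12.1 kcal/mol barrier at B3LYP-D3(BJ)/def2-TZVP//B3LYP-D3(BJ)/def2-SVP in the gas phase, in electronic energy, above the reactant at its lowest located minimum. The third carries a 14.9 kcal/mol barrier at ωB97X-D/def2-SVP//B3LYP-D3(BJ)/def2-SVP in the gas phase, in electronic energy, above the reactant at its lowest located minimum. Its partner in name, with the other basis set, has an 18.4 kcal/mol barrier at ωB97X-D/def2-TZVP//B3LYP-D3(BJ)/def2-SVP in the gas phase, in electronic energy, above the reactant at its lowest located minimum. The series closes with a 16.8 kcal/mol barrier at ωB97M-V/def2-TZVP//B3LYP-D3(BJ)/def2-SVP in the gas phase, in electronic energy, above the reactant at its lowest located minimum.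

Now the other end of the path, the product `C=C(CO[Se]C)c1ccc(C(=O)OC)cc1`. The level of the geometry assigns the step a reaction energy of -19.5 kcal/mol at B3LYP-D3(BJ)/def2-SVP in the gas phase, in electronic energy, between the reactant and the product, each at its lowest located minimum. The opening single point has a reaction energy of -20.5 kcal/mol at B3LYP/6-31G(d)//B3LYP-D3(BJ)/def2-SVP in the gas phase, in electronic energy, between the reactant and the product, each at its lowest located minimum. The second brings a reaction energy of -11.2 kcal/mol at B3LYP-D3(BJ)/def2-TZVP//B3LYP-D3(BJ)/def2-SVP in the gas phase, in electronic energy, between the reactant and the product, each at its lowest located minimum. The third yields a reaction energy of -20.6 kcal/mol at ωB97X-D/def2-SVP//B3LYP-D3(BJ)/def2-SVP in the gas phase, in electronic energy, between the reactant and the product, each at its lowest located minimum. Its partner in name carries a reaction energy of -11.7 kcal/mol at ωB97X-D/def2-TZVP//B3LYP-D3(BJ)/def2-SVP in the gas phase, in electronic energy, between the reactant and the product, each at its lowest located minimum. The closing entry stands at a reaction energy of -14.2 kcal/mol at ωB97M-V/def2-TZVP//B3LYP-D3(BJ)/def2-SVP in the gas phase, in electronic energy, between the reactant and the product, each at its lowest located minimum.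

The barriers can now be set against the value at the level of the geometry, in the same order. For the opening single point, going from B3LYP-D3(BJ)/def2-SVP to B3LYP/6-31G(d)//B3LYP-D3(BJ)/def2-SVP, in electronic energy in the gas phase, moves the barrier, counted from the reactant at its lowest located minimum, by 0.7 kcal/mol, which counts as about the same. For the second, going from B3LYP-D3(BJ)/def2-SVP to B3LYP-D3(BJ)/def2-TZVP//B3LYP-D3(BJ)/def2-SVP, in electronic energy in the gas phase, raises the barrier, counted from the reactant at its lowest located minimum, by 3.3 kcal/mol. For the third, going from B3LYP-D3(BJ)/def2-SVP to ωB97X-D/def2-SVP//B3LYP-D3(BJ)/def2-SVP, in electronic energy in the gas phase, raises the barrier, counted from the reactant at its lowest located minimum, by 6.1 kcal/mol. For its partner in name, going from B3LYP-D3(BJ)/def2-SVP to ωB97X-D/def2-TZVP//B3LYP-D3(BJ)/def2-SVP, in electronic energy in the gas phase, raises the barrier, counted from the reactant at its lowest located minimum, by 9.6 kcal/mol. Finally, going from B3LYP-D3(BJ)/def2-SVP to ωB97M-V/def2-TZVP//B3LYP-D3(BJ)/def2-SVP, in electronic energy in the gas phase, raises the barrier, counted from the reactant at its lowest located minimum, by 8.0 kcal/mol.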